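The one bond to be made in `CC(C)O[C:7]([N-:5][N+:2]#[C:9]C)=[O:4]>>CC(C)O[c:7]1[n:5][n:2][c:9](C)[o:4]1` is C9-O4, and the three bonds that stay in place but are redrawn are N5-C7, C9-N2 and C7-O4.

The step drawn here, read from left to right, is a ring closure of an N-acyl nitrile imine to a 1,3,4-oxadiazole.

The reactant is an open-chain molecule, and its reacting atoms lie in a row of five: O4, C7, N5, N2 and C9. At one end of this row stands C9, which carries a methyl group and is joined to N2 by a triple bond. N2 bears a formal positive charge, and its neighbour N5 bears a formal negative charge, which leaves the molecule neutral overall. N5 carries no hydrogen and is bonded only to N2 and C7. At the other end of the row stands O4, the carbonyl oxygen, joined to C7 by a double bond. C7 has a third neighbour, the oxygen of an isopropoxy group. That oxygen carries no label and stands outside the list of bonds that change. Reactant and product are isomers, and no hydrogen atom moves between them.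

In the product, the two ends of the row are joined: C9-O4 forms and closes a five-membered ring of O4, C7, N5, N2 and C9. C7-O4 drops to a single bond, which leaves O4 as a ring oxygen between the two carbons. N5-C7 rises to a double bond, and C9-N2 drops to a double bond. The formal charges are gone, C9 still bears its methyl group, and C7 still bears the isopropoxy group.

Geometries from B3LYP-D3(BJ)/def2-SVP; on them electronic energies in the gas phase, barriers from the reactant at its lowest located minimum.

This step's barrier is 12.0 kcal/mol at B3LYP-D3(BJ)/def2-SVP and 11.2 kcal/mol at B3LYP-D3(BJ)/def2-TZVP: it moves by -0.8 kcal/mol.

Of its class 97 steps are computed alike: for them that move has a median of -0.2 kcal/mol, and eight of ten lie between -0.9 kcal/mol and -0.1 kcal/mol: this step lies inside that span.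

A small median move, -0.2 kcal/mol: what counts on a next step of this class computed alike is the allowance, 0.7 kcal/mol around the barrier at B3LYP-D3(BJ)/def2-SVP with the median added: it held in eight of ten or more of these steps.

On this step itself 12.0 kcal/mol with the median added gives 11.8 kcal/mol, 0.6 kcal/mol from the 11.2 kcal/mol at B3LYP-D3(BJ)/def2-TZVP: within that allowance; taken as it is, the barrier at B3LYP-D3(BJ)/def2-SVP misses that at B3LYP-D3(BJ)/def2-TZVP by 0.8 kcal/mol; this step is itself among the 97 steps counted.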